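Which groups sit on or next to the reacting atoms in `O=c1o[cH:5][cH:9][cH:3][cH:8]1.c1cc([CH:4]=[CH2:2])ccn1>>O=C1O[C@H:5]2[CH:9]=[CH:3][C@@H:8]1[C@H:4](c1ccncc1)[CH2:2]2`? The left-hand molecule, `O=c1[cH:8][cH:3][cH:9][cH:5]o1`, is a pyrone: a ring of five carbons and one oxygen, with a carbonyl group on the carbon beside that oxygen. The other four ring carbons carry the labels C5, C9, C3 and C8, and each bears one hydrogen. At one end of this chain, C5 is bonded to the ring oxygen. At the other end, C8 is bonded to the carbonyl carbon. C9 and C3 stand between them and bear hydrogen and no other group.

The right-hand molecule, `[CH2:2]=[CH:4]c1ccncc1`, is a pyridine ring with a vinyl group on the carbon opposite the ring nitrogen. C4 is the vinyl carbon bonded to that ring, and it bears one hydrogen. C2 is the methylene end, with two hydrogens and no other group.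

As drawn, from left to right, this step is a Diels-Alder reaction of a 2-pyrone with an alkene.

Which bonds form? There are two new bonds, and each joins one end of the pyrone chain to one carbon of the vinyl group. C8-C4 forms between the carbon next to the carbonyl carbon and the carbon that bears the pyridine ring. C5-C2 forms between the carbon next to the ring oxygen and the methylene end. No bond is drawn as breaking, and the ring oxygen and the carbonyl group stay joined to each other.

What becomes of the double bonds as drawn? C4-C2 drops to a single bond. C8-C3 and C9-C5 each drop to a single bond as well. C3-C9 rises to a double bond.

What does the product look like? It is `O=C1O[C@H:5]2[CH:9]=[CH:3][C@@H:8]1[C@H:4](c1ccncc1)[CH2:2]2`, a bicycle with C5 and C8 as its bridgeheads. Three bridges link these two atoms: C9 and C3; C2 and C4; and the ring oxygen with the carbonyl carbon. C5 bears its hydrogen, the ring oxygen, C9 and C2. C8 bears its hydrogen, the carbonyl carbon, C3 and C4. C4 still bears the pyridine ring, and C2 is a methylene group between C4 and C5.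

Energies are electronic, at B3LYP-D3(BJ)/def2-SVP in the gas phase, counted from the complex of the two partners; how far a bond has come means the share made of its change in Wiberg bond order between the path's two ends. 20.9 kcal/mol is the barrier, -16.1 kcal/mol the reaction energy. The saddle point in numbers: C8-C4 2.43 Å (bond order 0.28) and C5-C2 2.01 Å (bond order 0.49).

40%: so far, on the mean, the two forming bonds have come at the saddle point; over 181 steps of the class, computed alike, the median is 40%, and the middle eight tenths run from 37% to 43%: this step lies inside that span. These steps split at their median reaction energy, -14.4 kcal/mol: the more downhill half has its saddle points at a median of 40%, the other half at 41%: within a point of each other: in this class the two halves do not part; this step is of the more downhill half. Its class beside two others computed alike, in the order of their median reaction energies; each gives that median and the median of how far the bonds have come at the saddle points: a 1,5-electrocyclisation of an N-vinyl nitrile imine, 108 steps: -39.9 kcal/mol, 26%; this step's class, 181 steps: -14.4 kcal/mol, 40%; a loss of dihydrogen from a five-membered ring (a 1,4-elimination across the ring), 189 steps: +10.5 kcal/mol, 47%. In this step's class the bonds have come within 3 points of the class's median in eight of ten or more of the steps: so much to allow for on a next step of the class. With the geometries unchanged, a better level, ωB97M-V/def2-TZVP, gives this step a reaction energy of -23.1 kcal/mol. At ωB97M-V/def2-TZVP the median reaction energy for this step's class would be about -21 kcal/mol in place of -14.4 kcal/mol. At ωB97M-V/def2-TZVP the median reaction energy for the 1,5-electrocyclisation of an N-vinyl nitrile imine would be about -51 kcal/mol in place of -39.9 kcal/mol.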